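`C/[N:7]=[C:1](\C)[O:6][c:2]1cccc(-c2ncco2)c1`

The bonds to be made and broken run between the labelled atoms C2, N7 and O6 of `C/[N:7]=[C:1](\C)[O:6][c:2]1cccc(-c2ncco2)c1>>C[N:7]([C:1](C)=[O:6])[c:2]1cccc(-c2ncco2)c1`. The step drawn here, read from left to right, is a Chapman rearrangement. C2-N7 is the bond to make and C2-O6 is the bond to break, and both belong to the same ring carbon, C2. Two further bonds change in the same step: O6-C1 rises to a double bond and C1-N7 drops to a single bond. Reactant and product are isomers, with no atom entering or leaving.

In the reactant, C1 bears a methyl group, a double bond to N7 and a single bond to O6. N7 carries a methyl group of its own beside that double bond. O6 is a bridge with two single bonds, one to C1 and one to C2. C2 is a carbon of a benzene ring, and both of its neighbours in that ring are plain carbons bearing hydrogen, leaving the two ortho positions open. The ring's one other substituent stands meta to C2: an oxazole ring of five atoms, joined through the carbon that lies between its nitrogen and its oxygen. None of the oxazole's atoms is labelled, and none of its bonds changes.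

The product is an amide. N7 now bears three carbons: its methyl group, C1 and C2. C1 keeps its methyl group and now carries a carbonyl oxygen, O6, which has lost its link to the benzene ring.

Counted from the reactant at its lowest located minimum: electronic energies, gas phase, geometries from B3LYP-D3(BJ)/def2-SVP throughout. 43.6 kcal/mol at M06-2X/def2-TZVP, 40.7 kcal/mol at ωB97M-V/def2-TZVP: this step's barrier moves by -2.9 kcal/mol between the two. Among the 117 steps of its class computed alike the median move is -3.1 kcal/mol; between -3.9 kcal/mol and -2.7 kcal/mol lie eight of ten: this step lies inside that span. For a next step of this class computed alike: add the class's median to the barrier at M06-2X/def2-TZVP and allow for 0.8 kcal/mol: in eight of ten or more of these steps the sum lay that near the barrier at ωB97M-V/def2-TZVP. On this step itself 43.6 kcal/mol with the median added gives 40.5 kcal/mol, 0.2 kcal/mol from the 40.7 kcal/mol at ωB97M-V/def2-TZVP: within that allowance; with nothing added the two barriers lie 2.9 kcal/mol apart; this step is itself among the 117 steps counted.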